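The two molecules are `CC(C)C` and `NC=O`. In the labelled drawing, `C[CH:7](C)[CH3:8]`, C7 carries two methyl groups, the hydrogen H7 and the methyl carbon C8, and H8 is one of the hydrogens on C8. In `N[CH:4]=[O:6]`, C4 carries an amino group and one hydrogen, and it is doubly bonded to O6.

Which bonds must change? The products are `[CH2:8]=[C:7](C)C` and `N[CH2:4][OH:6]`. C7-H7 breaks and H7-C4 forms. C8-H8 breaks and H8-O6 forms. C7-C8 rises to a double bond, and C4-O6 drops to a single bond. The six reacting atoms C7, H7, C4, O6, H8 and C8 make up one ring at the transition state.

What would one expect from the structures alone? The forecaster reasoned that two bonds from carbon to hydrogen are given up for a carbon-carbon double bond, and that adding two hydrogens across a carbonyl group next to an amino group would return too little to pay for it. It reasoned that the amino group would make C4 a poor taker of H7, so the barrier should be high. With the products expected to lie above the complex, the forecaster expected a transition state that comes late.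

On the sequence, the forecaster pictured H7 moving like a hydride and H8 like a proton. It thought that C7, with its two methyl groups, could bear a growing positive charge, and that H8 would become ready to leave only once that charge had built up. H7-C4 was therefore expected to change before H8-O6, and the path was expected to run in two stages through one transition state.

Now the path itself, from the reactant end. Two conventions come before any number: what follows is electronic energy at B3LYP-D3(BJ)/def2-SVP in the gas phase wherever nothing else is named, with each barrier counted from the complex of the two partners; the bond orders are of Wiberg's kind, in the IAO basis and the charges are IAO charges.

Where do the two hydrogens stand near the start of the stretch? According to the calculation, 3% into the stretch of the path in which the bonds change, the electronic energy at B3LYP-D3(BJ)/def2-SVP in the gas phase stands at 18.1 kcal/mol above the complex of the two partners; H7-C4 is 1.77 Å long (bond order 0.06), H8-O6 is 1.83 Å long (0.04), C7-H7 is 1.08 Å long (0.88), C8-H8 is 1.10 Å long (0.91).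

Where is the top? The calculation places it so that the transition state lies at 58% of the stretch of the path in which the bonds change. On its position, the blind forecast that the transition state would be late does not hold: judged by how far the bond changes have come, the transition state is central.

How high is it? The calculation gives a 60.4 kcal/mol barrier in electronic energy above the complex of the two partners at B3LYP-D3(BJ)/def2-SVP in the gas phase. On the same geometries it gives a 65.4 kcal/mol barrier in electronic energy above the complex of the two partners at ωB97M-V/def2-TZVP//B3LYP-D3(BJ)/def2-SVP in the gas phase. As for the height, the blind forecast of 55.0 kcal/mol for the barrier in electronic energy above the complex of the two partners at B3LYP-D3(BJ)/def2-SVP in the gas phase came out 5.4 kcal/mol too low.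

Do the two breaking bonds part ways? The calculation finds that along the path C7-H7 and C8-H8 change together. For the two forming bonds, the blind forecast that H7-C4 would change before H8-O6 along the path stays open: the calculation does not settle it. On the form of the path, the forecast that the path would run in two stages does not hold: along the path the bonds change in one stage.

What remains is to look at the same four distances at the product end, where H7 should be sought on C4 and H8 on O6. There the calculation finds that 98% into the stretch of the path in which the bonds change, the electronic energy at B3LYP-D3(BJ)/def2-SVP in the gas phase stands at 44.0 kcal/mol above the complex of the two partners; H7-C4 is 1.12 Å long (bond order 0.89), H8-O6 is 0.99 Å long (0.77), C7-H7 is 1.90 Å long (0.05), C8-H8 is 1.76 Å long (0.09).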